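`CC[N+:2](=[CH2:4])[O-:5].COC(=O)CC[C:1]#[CH:3]`

I start with the drawing. N2 carries an ethyl group and a formal plus charge. O5 sits on N2 and carries a formal minus charge. C4 is a methylene end, double bonded to N2. In the other molecule C3 is the alkyne end with its hydrogen, and C1 carries two methylene groups and then the ester group. I write the step down: `CC[N+:2](=[CH2:4])[O-:5].COC(=O)CC[C:1]#[CH:3]>>CC[N:2]1[CH2:4][C:1](CCC(=O)OC)=[CH:3][O:5]1`.

As drawn, from left to right, this step is a 1,3-dipolar cycloaddition of a nitrone to an alkyne.

Now the bonds. Two bonds form: C4-C1 and O5-C3. C4-N2 drops to a single bond, and C1-C3 drops from a triple to a double bond. The product holds a ring of five atoms: N2, C4, C1, C3 and O5. The ester chain stays on C1, and the ethyl group stays on N2.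

At the saddle point the reacting atoms form a ring of five atoms. I take that saddle point and the minima on both sides as optimised at B3LYP-D3(BJ)/def2-SVP. Every other level is a single point on those geometries. So I have two questions. How high is the barrier at each level? How far does each single point stand from the geometry's own level?

Unless the sentence names something else, read every energy as electronic energy at B3LYP-D3(BJ)/def2-SVP in the gas phase and every barrier as measured from the separated molecules. I begin at home, where the step has an 8.4 kcal/mol barrier at B3LYP-D3(BJ)/def2-SVP in the gas phase, in electronic energy, above the separated molecules. The first single point gives an 11.0 kcal/mol barrier at M06-2X/6-31G(d)//B3LYP-D3(BJ)/def2-SVP in the gas phase, in electronic energy, above the separated molecules. I move on to the next one and write down an 11.2 kcal/mol barrier at ωB97X-D/def2-SVP//B3LYP-D3(BJ)/def2-SVP in the gas phase, in electronic energy, above the separated molecules. The third single point brings a 14.6 kcal/mol barrier at ωB97X-D/6-311+G(d,p)//B3LYP-D3(BJ)/def2-SVP in the gas phase, in electronic energy, above the separated molecules.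

What about the two ends of the path? I go through the levels in the same order. I begin with a -49.6 kcal/mol reaction energy at B3LYP-D3(BJ)/def2-SVP in the gas phase, in electronic energy, between the separate, relaxed molecules of the two sides. Next on my list stands a -55.2 kcal/mol reaction energy at M06-2X/6-31G(d)//B3LYP-D3(BJ)/def2-SVP in the gas phase, in electronic energy, between the separate, relaxed molecules of the two sides. Then I note a -54.4 kcal/mol reaction energy at ωB97X-D/def2-SVP//B3LYP-D3(BJ)/def2-SVP in the gas phase, in electronic energy, between the separate, relaxed molecules of the two sides. The list closes with a -47.2 kcal/mol reaction energy at ωB97X-D/6-311+G(d,p)//B3LYP-D3(BJ)/def2-SVP in the gas phase, in electronic energy, between the separate, relaxed molecules of the two sides.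

Now I return to the barrier and take the shifts one at a time.

Set against B3LYP-D3(BJ)/def2-SVP, M06-2X/6-31G(d)//B3LYP-D3(BJ)/def2-SVP raises the barrier, counted from the separated molecules, by 2.6 kcal/mol; both barriers are in electronic energy in the gas phase.

I turn to the second single point.

Set against B3LYP-D3(BJ)/def2-SVP, ωB97X-D/def2-SVP//B3LYP-D3(BJ)/def2-SVP raises the barrier, counted from the separated molecules, by 2.8 kcal/mol; both barriers are in electronic energy in the gas phase.

One level remains.

Set against B3LYP-D3(BJ)/def2-SVP, ωB97X-D/6-311+G(d,p)//B3LYP-D3(BJ)/def2-SVP raises the barrier, counted from the separated molecules, by 6.2 kcal/mol; both barriers are in electronic energy in the gas phase.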